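`FC(F)(F)c1ccc([N:3]=[N+:7]=[N-:4])cc1.C[C:1]#[C:8]Br>>C[c:1]1[n:3](-c2ccc(C(F)(F)F)cc2)[n:7][n:4][c:8]1Br`

`CC(C)(C)[N:3]=[N+:7]=[N-:4].C[C:1]#[C:8]Br>>CC(C)(C)[n:3]1[n:7][n:4][c:8](Br)[c:1]1C`

Taken from left to right as drawn, the one reaction is a 1,3-dipolar cycloaddition of an azide to an alkyne and so is the other.

The single change between the two structures is the group on N3: a 4-(trifluoromethyl)phenyl ring in the 4-(trifluoromethyl)phenyl member, a tert-butyl group in the tert-butyl member. The left-hand side of each reaction holds two molecules. One is the azide, a chain of the three nitrogens N3, N7 and N4, drawn with a formal positive charge on N7 and a formal negative charge on N4. The other, common to both members, is an alkyne whose triple bond joins C1, which carries a methyl group, to C8, which carries bromine. The right-hand side holds one molecule, a five-membered ring of N3, N7, N4, C8 and C1, drawn with no formal charges. Two bonds are new in both members: N3-C1 and N4-C8. No bond between labelled atoms is gone, and no atom leaves. C1-C8 is no longer a triple bond, and N3-N7 is no longer the double bond drawn in the azide. On both sides of each reaction the changed group sits directly on N3, an atom that has a new bond on the right-hand side. In the 4-(trifluoromethyl)phenyl member a ring carbon is bonded to N3, and the trifluoromethyl group stands on the ring carbon opposite that one, away from the atoms whose bonds change.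

Two reaction energies within 1.0 kcal/mol of each other are too close to call; otherwise the more negative one is named as the lower; the level B3LYP-D3(BJ)/def2-SVP and electronic energy are common to the four reaction energies; structures are not part of the comparison: reactants and products are the gas-phase ones in both media; a reaction energy is, for both members, the difference between the separate, relaxed molecules of the two sides, left-hand side subtracted from right-hand side.

The 4-(trifluoromethyl)phenyl member has a reaction energy of -71.5 kcal/mol in the gas phase, the tert-butyl member one of -73.6 kcal/mol; the difference comes to 2.1 kcal/mol, and the lower value belongs to the tert-butyl member.

In a conductor-like polarizable continuum model of toluene, -72.6 kcal/mol is computed as the reaction energy of the 4-(trifluoromethyl)phenyl member, -74.8 kcal/mol as that of the tert-butyl member: the tert-butyl member is lower in reaction energy by 2.2 kcal/mol.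

Subtracting the 4-(trifluoromethyl)phenyl member's reaction energy from the tert-butyl member's gives the energy of a formal exchange: the tert-butyl member's reaction forwards, the 4-(trifluoromethyl)phenyl member's backwards.

The step from the gas phase to the conductor-like model of toluene changes the reaction energy of the 4-(trifluoromethyl)phenyl member by -1.1 kcal/mol and that of the tert-butyl member by -1.2 kcal/mol: the difference goes from -2.1 kcal/mol to -2.2 kcal/mol, a change of 0.1 kcal/mol.

The count for this class covers 420 pairs built from 327 reactions: this change of medium shifts a reaction energy by 0.6 kcal/mol and the difference within a pair by 0.2 kcal/mol, median sizes; in eight pairs out of ten the difference changes by at most 0.6 kcal/mol; a lower member can be named in the gas phase in 264 pairs: in the conductor-like model of toluene the same member is lower in 237, the other in none, and the call is too close in 27; this pair was itself counted.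

For a pair of the class that was not counted, take the difference in the conductor-like model of toluene to be its value in the gas phase: within 0.6 kcal/mol of that value eight times out of ten; the lower member stays the lower in 237 of 264 pairs that can be ranked; the 0.2 kcal/mol of a difference compares with 0.6 kcal/mol for a reaction energy on its own: at least double; the counts compare one setting with the other and give no verdict on the continuum model.

This pair's own difference changes by 0.1 kcal/mol between the two settings, within the rule's 0.6 kcal/mol; the tert-butyl member stays the lower member, in the gas phase and in the conductor-like model of toluene.

How often such an estimate holds was counted on some computed cases of the class; for further cases it may hold less often.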